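Question: what does the step `C[C:4]#[N+:5][CH2-:3].CO/[CH:9]=[CH:1]/[N+](=O)[O-]>>CO[C@H:9]1[C:4](C)=[N:5][CH2:3][C@@H:1]1[N+](=O)[O-]` make of its two molecules, bond by bond? On the left stand two molecules. In `C[C:4]#[N+:5][CH2-:3]` the reacting atoms are C3 and C4: C3 is a methylene end with a formal negative charge, C4 bears a methyl group, and N5 carries a formal positive charge. In `CO/[CH:9]=[CH:1]/[N+](=O)[O-]` the reacting atoms are the two carbons of the double bond: C9 bears a methoxy group and C1 bears a nitro group, and these two groups are drawn trans across that double bond. The step drawn here, read from left to right, is a 1,3-dipolar cycloaddition of a nitrile ylide to an alkene. On the right stands one molecule, `CO[C@H:9]1[C:4](C)=[N:5][CH2:3][C@@H:1]1[N+](=O)[O-]`, a five-membered ring of four carbons and one nitrogen. Two new bonds join the partners: C4-C9 forms between the methyl-bearing carbon and the methoxy-bearing carbon, and C3-C1 forms between the methylene end and the nitro-bearing carbon. C9-C1 drops to a single bond. The triple bond of the nitrile ylide appears in the product as a double bond, between the methyl-bearing ring carbon and the ring nitrogen. The formal charges of the methylene end and of the nitrogen are absent from the product as drawn. C9 and C1 are stereocentres in the product, each with one hydrogen.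

Everything here is at B3LYP-D3(BJ)/def2-SVP in the gas phase, the geometries and harmonic frequencies too; throughout this class two molecules become one; a reaction energy here is the product side's energy less the reactant side's, taken between the separate, relaxed molecules of the two sides. This step has an electronic reaction energy of -66.8 kcal/mol; with zero-point energy it stands at -61.6 kcal/mol: a correction of +5.2 kcal/mol. The correction is a change in zero-point energy, the energy that every vibration keeps even at absolute zero: one molecule made from two has more vibrations than the two had together. Leaving the class aside and counting all 22,029 computed steps in which two molecules become one, none larger than 28 non-hydrogen atoms, the corrections have their median at +4.5 kcal/mol; +3.4 kcal/mol to +5.6 kcal/mol holds four in five; without a class to go by, the estimate is the electronic reaction energy plus 4.5 kcal/mol, give or take 1.1 kcal/mol. That count is mostly of cycloadditions, though, and a whole class of any kind can lie outside its margin. The 262 steps counted for this class have their median correction at +6.1 kcal/mol, and four in five of the corrections lie between +5.6 kcal/mol and +6.6 kcal/mol; the step told here stands under that range. On a further step of the class the estimate of the reaction energy with zero-point energy is its electronic reaction energy plus 6.1 kcal/mol, give or take 0.5 kcal/mol (how far that range reaches from its median); a margin here is on the correction alone, not on the reaction energy's own accuracy. On this step the coarser rule gives -62.3 kcal/mol against -61.6 kcal/mol computed: 0.7 kcal/mol apart, inside the coarser rule's margin of 1.1 kcal/mol. With the class known, -66.8 kcal/mol plus 6.1 kcal/mol comes to -60.7 kcal/mol, which leaves 0.9 kcal/mol to the computed -61.6 kcal/mol, outside the class's margin of 0.5 kcal/mol; the nearer estimate is the coarser one. B3LYP-D3(BJ)/def2-SVP puts this step's electronic reaction energy too high: on the same geometries ωB97M-V/def2-TZVP gives -74.7 kcal/mol.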